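Start with what sits on the reacting atoms. In `O=[N+]([O-])c1cccc([C:5]#[N+:4][O-:2])c1` the carbon C5 hangs directly on a benzene ring that carries a nitro group in the meta position; C5 is triply bonded to N4, which bears a formal positive charge, and N4 holds O2, which bears the formal negative charge. In `COC(=O)[C:1]#[C:6]C(F)(F)F` the two alkyne carbons are each capped: C1 carries the methyl ester group and C6 carries the trifluoromethyl group. The product `COC(=O)[c:1]1[o:2][n:4][c:5](-c2cccc([N+](=O)[O-])c2)[c:6]1C(F)(F)F` is a five-membered ring made of C1, O2, N4, C5 and C6, with the ester still on C1, the trifluoromethyl group still on C6 and the nitrophenyl group still on C5.

Reading from one side of the arrow to the other, two bonds form. C5-C6 is a new bond that joins the aryl-bearing carbon to the trifluoromethyl-bearing carbon. O2-C1 is a new bond that joins the oxygen end to the ester-bearing carbon. The triple bonds of both starting materials give way to ring bonds in the product. At the saddle point the reacting atoms form a ring of five atoms. All structures, the saddle point and the minima on both sides, were optimised at B3LYP-D3(BJ)/def2-SVP in the gas phase, and every other level is a single point on those structures.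

For somebody who wants to quote a barrier for this ring closure, the open questions are practical ones. How high is the climb from the two free molecules to the saddle point? By how much does that number differ once another level is named? A convention comes before any number: energies are given in electronic energy at B3LYP-D3(BJ)/def2-SVP in the gas phase, unless something else is named, and a barrier is counted from the separated molecules.

The shifts come ahead of the barriers, starting with the level closest in name to the geometry's own. In the calculation, going from B3LYP-D3(BJ)/def2-SVP to B3LYP/def2-SVP//B3LYP-D3(BJ)/def2-SVP, in electronic energy in the gas phase, raises the barrier, counted from the separated molecules, by 7.9 kcal/mol. Next comes the level with the other basis set, where going from B3LYP-D3(BJ)/def2-SVP to B3LYP-D3(BJ)/6-31G(d)//B3LYP-D3(BJ)/def2-SVP, in electronic energy in the gas phase, lowers the barrier, counted from the separated molecules, by 1.3 kcal/mol. For the remaining level, going from B3LYP-D3(BJ)/def2-SVP to M06-2X/6-311+G(d,p)//B3LYP-D3(BJ)/def2-SVP, in electronic energy in the gas phase, raises the barrier, counted from the separated molecules, by 4.9 kcal/mol.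

Now the barriers themselves, in the same order. For the geometry's own level the computed result is a barrier of 5.5 kcal/mol in electronic energy above the separated molecules at B3LYP-D3(BJ)/def2-SVP in the gas phase. The single point that comes next yields a barrier of 13.4 kcal/mol in electronic energy above the separated molecules at B3LYP/def2-SVP//B3LYP-D3(BJ)/def2-SVP in the gas phase. Then there is a barrier of 4.1 kcal/mol in electronic energy above the separated molecules at B3LYP-D3(BJ)/6-31G(d)//B3LYP-D3(BJ)/def2-SVP in the gas phase. The list of barriers closes with a barrier of 10.3 kcal/mol in electronic energy above the separated molecules at M06-2X/6-311+G(d,p)//B3LYP-D3(BJ)/def2-SVP in the gas phase.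

What does the ring closure give back once the product is made? The same four levels, again in the same order, begin with a reaction energy in electronic energy between the separate, relaxed molecules of the two sides at B3LYP-D3(BJ)/def2-SVP in the gas phase that comes to -84.4 kcal/mol. The following single point has a reaction energy in electronic energy between the separate, relaxed molecules of the two sides at B3LYP/def2-SVP//B3LYP-D3(BJ)/def2-SVP in the gas phase that comes to -76.1 kcal/mol. After it stands a reaction energy in electronic energy between the separate, relaxed molecules of the two sides at B3LYP-D3(BJ)/6-31G(d)//B3LYP-D3(BJ)/def2-SVP in the gas phase that comes to -88.2 kcal/mol. The final entry is a reaction energy in electronic energy between the separate, relaxed molecules of the two sides at M06-2X/6-311+G(d,p)//B3LYP-D3(BJ)/def2-SVP in the gas phase that comes to -86.1 kcal/mol.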